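Let us put the step on the board and read it slowly: `COC(=O)CC(C)(C)[C:7]#[CH:3].C[S:8][OH:5]>>COC(=O)CC(C)(C)[C:7](=[CH2:3])[S@@:8](C)=[O:5]`. C7 is the inner alkyne carbon, and it carries a quaternary carbon with two methyl groups and a methylene that leads on to the ester group. C3 is the terminal alkyne carbon, with its own hydrogen. On the other molecule, S8 bears a methyl group and O5, and O5 bears H5. Comparing the two sides of the arrow, we mark C3-H5 and C7-S8 as new bonds, and O5-H5 breaks. As drawn, from left to right, this step is a syn addition of a sulfenic acid to an alkyne over five centres, giving the vinyl sulfoxide.

The saddle point and the minima on both sides were optimised at B3LYP-D3(BJ)/def2-SVP, and every other level is a single point on those structures. So we have a few questions for the board. How high is the barrier at the geometry's own level? What does each other level give for the barrier and for the reaction energy? And how large is each shift against the geometry's own level?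

Here the level is B3LYP-D3(BJ)/def2-SVP in the gas phase, energies are told in electronic energy and a barrier is measured from the separated molecules, save where something else is named. For the climb to the saddle point, the calculation yields a barrier that comes to 5.0 kcal/mol in electronic energy above the separated molecules at B3LYP-D3(BJ)/def2-SVP in the gas phase. For the whole step we write down a -27.3 kcal/mol reaction energy in electronic energy between the separate, relaxed molecules of the two sides at B3LYP-D3(BJ)/def2-SVP in the gas phase.

Now we take one functional after another on the same basis set, and we begin by leaving out the dispersion term. That column opens with a barrier that comes to 15.4 kcal/mol in electronic energy above the separated molecules at B3LYP/def2-SVP//B3LYP-D3(BJ)/def2-SVP in the gas phase. Beneath it we enter a -15.8 kcal/mol reaction energy in electronic energy between the separate, relaxed molecules of the two sides at B3LYP/def2-SVP//B3LYP-D3(BJ)/def2-SVP in the gas phase. What does the dispersion term do to the barrier? At B3LYP-D3(BJ)/def2-SVP, in electronic energy, the D3(BJ) dispersion term lowers the barrier, counted from the separated molecules, by 10.4 kcal/mol.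

The next column opens with a barrier that comes to 3.0 kcal/mol in electronic energy above the separated molecules at PBE0-D3(BJ)/def2-SVP//B3LYP-D3(BJ)/def2-SVP in the gas phase. Beneath it goes a -31.3 kcal/mol reaction energy in electronic energy between the separate, relaxed molecules of the two sides at PBE0-D3(BJ)/def2-SVP//B3LYP-D3(BJ)/def2-SVP in the gas phase. In electronic energy in the gas phase, the change from B3LYP-D3(BJ)/def2-SVP to PBE0-D3(BJ)/def2-SVP//B3LYP-D3(BJ)/def2-SVP lowers the barrier, counted from the separated molecules, by 2.0 kcal/mol.

Then we write up a barrier that comes to 11.2 kcal/mol in electronic energy above the separated molecules at ωB97X-D/def2-SVP//B3LYP-D3(BJ)/def2-SVP in the gas phase. The whole step in that column comes to a -24.8 kcal/mol reaction energy in electronic energy between the separate, relaxed molecules of the two sides at ωB97X-D/def2-SVP//B3LYP-D3(BJ)/def2-SVP in the gas phase. In electronic energy in the gas phase, the change from B3LYP-D3(BJ)/def2-SVP to ωB97X-D/def2-SVP//B3LYP-D3(BJ)/def2-SVP raises the barrier, counted from the separated molecules, by 6.2 kcal/mol.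

What happens when we return to the geometry's own functional and swap the basis set? The calculation now has a barrier that comes to 6.0 kcal/mol in electronic energy above the separated molecules at B3LYP-D3(BJ)/6-31G(d)//B3LYP-D3(BJ)/def2-SVP in the gas phase. Beside it we note a -30.8 kcal/mol reaction energy in electronic energy between the separate, relaxed molecules of the two sides at B3LYP-D3(BJ)/6-31G(d)//B3LYP-D3(BJ)/def2-SVP in the gas phase. In electronic energy in the gas phase, the change from B3LYP-D3(BJ)/def2-SVP to B3LYP-D3(BJ)/6-31G(d)//B3LYP-D3(BJ)/def2-SVP moves the barrier, counted from the separated molecules, by 1.0 kcal/mol: the two values count as about the same.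

One column remains, with a new functional and a new basis set in the same entry. Its barrier is a barrier that comes to 13.2 kcal/mol in electronic energy above the separated molecules at M06-2X/def2-TZVP//B3LYP-D3(BJ)/def2-SVP in the gas phase. Under that we put a -26.3 kcal/mol reaction energy in electronic energy between the separate, relaxed molecules of the two sides at M06-2X/def2-TZVP//B3LYP-D3(BJ)/def2-SVP in the gas phase. In electronic energy in the gas phase, the change from B3LYP-D3(BJ)/def2-SVP to M06-2X/def2-TZVP//B3LYP-D3(BJ)/def2-SVP raises the barrier, counted from the separated molecules, by 8.2 kcal/mol.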